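The forecaster thought at once of a four-centre loss of methane from an alcohol. The structures allow that reading. The reactant `COC[C@H:3]([OH:1])[CH3:2]` carries a hydroxyl group and a methyl group on the same carbon, C3, and the products are `COC[CH:3]=[O:1]` and `[CH4:2]`. The hydroxyl hydrogen H1 ends up on the methyl carbon C2. On the way O1-H1 breaks, C3-C2 breaks, C2-H1 forms, and C3-O1 rises to a double bond. The reacting atoms O1, H1, C2 and C3 close a ring of four atoms at the transition state.

How high would the barrier be? The forecaster reasoned that no catalyst helps and that all the changes would have to happen within that small ring. It thought the carbon-carbon bond to be strong and unactivated, and it thought the methyl carbon to be a poor acceptor for a hydrogen. The methoxymethyl group on C3 was expected to give no help. The forecaster concluded that the barrier should be very high.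

Where would the transition state lie? The forecaster judged the trade of bonds to cost some energy overall, so it expected a late transition state. The hydrogen was expected to have left oxygen by a clear stretch, and its new bond to carbon was expected to be still long.

Now to the geometry of the saddle point, starting with the bond that is being made. In methane, at the end of the path, the optimised structure has C2-H1 at 1.10 Å at the product end of the path. On top of the barrier the same pair of atoms is found as C2-H1 at 1.38 Å at the transition state. On this distance, the forecast of 1.50 Å for C2-H1 is 0.12 Å longer than the calculated value and counts as a hit.

The next question is how far H1 has moved away from oxygen. In the alcohol the hydroxyl bond appears as O1-H1 at 0.97 Å at the reactant end of the path. The saddle point shows O1-H1 at 1.34 Å at the transition state. The forecast of 1.30 Å for O1-H1 is 0.04 Å shorter than the calculated value and counts as a hit.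

The third side of the ring is the bond between C3 and the departing methyl group. It starts as C3-C2 at 1.53 Å at the reactant end of the path, and the computed saddle point has C3-C2 at 1.97 Å at the transition state.

What do the charges say about the hydrogen in flight and its two partners? A word on definitions: the charges are IAO charges and the bond orders are of Wiberg's kind, in the IAO basis, at B3LYP-D3(BJ)/def2-SVP. The hydrogen carries 0.33 e on H1 at the reactant end of the path and 0.38 e on H1 at the transition state. The oxygen goes from -0.54 e on O1 at the reactant end of the path to -0.64 e on O1 at the transition state. The methyl carbon goes from -0.40 e on C2 at the reactant end of the path to -0.57 e on C2 at the transition state.

How much of each bond remains? At the top the calculation finds C2-H1 with a bond order of 0.29, O1-H1 with a bond order of 0.23 and C3-C2 with a bond order of 0.45. The carbon-oxygen bond that becomes the carbonyl group appears as C3-O1 with a bond order of 1.16.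

These bond orders can be turned into progress along each change. For the new bond, C2-H1 stands at 30% of its change in bond order. For the hydroxyl bond, O1-H1 stands at 74% of its change in bond order, and for the carbon-carbon bond, C3-C2 stands at 55% of its change in bond order. In the comparison of pairs, at the transition state, O1-H1 is further along than C2-H1, and at the transition state, C3-C2 is further along than C2-H1. As to the course of the whole change, the path runs in one stage.

What does this mean for the place of the saddle point between the two ends? On average the three forming and breaking bonds stand at 53% of their change in bond order at the transition state. The blind forecast that the transition state would be late does not hold: the transition state is central.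

The energies remain. For these, the level is ωB97M-V/def2-TZVP//B3LYP-D3(BJ)/def2-SVP in the gas phase and the energies are given in electronic energy, unless something else is named; a barrier is counted from the minimum at the reactant end of the path. Between alcohol and the two products the calculation gives a reaction energy of 10.8 kcal/mol in electronic energy between the minima at the two ends of the path at ωB97M-V/def2-TZVP//B3LYP-D3(BJ)/def2-SVP in the gas phase. The climb to the four-membered ring comes out as a barrier in electronic energy above the minimum at the reactant end of the path at ωB97M-V/def2-TZVP//B3LYP-D3(BJ)/def2-SVP in the gas phase that comes to 89.2 kcal/mol. Regarding that height, the blind forecast of 88.0 kcal/mol for the barrier in electronic energy above the minimum at the reactant end of the path at ωB97M-V/def2-TZVP//B3LYP-D3(BJ)/def2-SVP in the gas phase lies 1.2 kcal/mol under the calculated value and counts as a hit.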